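The step to read is `[Pd:6](<-[P:3](c1ccccc1)(c1ccccc1)c1ccccc1)([CH2:2][CH2:1]c1c(Cl)c(ccc1C=C1C(C=CC1=O)=O)OCC(=O)O)[Br:5]>>[PdH:6]<-1(<-[P:3](c2ccccc2)(c2ccccc2)c2ccccc2)(<-[CH:1](c2c(ccc(OCC(O)=O)c2Cl)C=C2C(C=CC2=O)=O)=[CH2:2]1)[Br:5]`. Energies and structures were obtained with OrbMol v2, which is a neural network potential. An arrow in the drawing marks a ligand atom that lends electrons to the metal, and neighbouring carbons with arrows are held side-on as one unit. Begin at the carboxylic acid at the far end of the chain, where a methylene links it through an ether oxygen to a benzene ring. That ring carries a chlorine on the neighbouring carbon, and the carbon after it holds C1; the following ring carbon bears an exocyclic alkene leading into a dione ring. C1 keeps H1 and passes to C2, and C2 reaches Pd6. In the starting complex Pd6 bears triphenylphosphine and bromide. At the start H1 and C1 are held by Pd6 in an agostic contact that is not drawn. The step is the loss of a beta hydrogen from a palladium alkyl to the metal. In the drawing Pd6-H1 forms while C1-H1 breaks; C1 joins Pd6 as part of the bound alkene.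

The forecaster was given the drawing, the type of step and a note on the start, and no number. It reasoned that the start was already a held complex with the stretch of C1-H1 paid for, leaving only a short passage of H1 from C1 to Pd6 through a compact ring of atoms, and it looked for a small barrier. It judged the placement of C2 opposite the phosphine a strained pairing of strong donors that weakened Pd6-C2 and helped the change, and it saw H1 roughly opposite the weak bromide donor, where the metal could hold the growing hydride firmly. It thought the aryl ring on C1 could stabilise the new alkene through conjugation, though the chlorine's bulk and pull might twist the ring and give back a little of that gain. It set the remote acid and dione groups aside and charged a small cost for the electron-poor ring, which made H1 less hydridic. It pictured a late saddle point, with the metal-hydride bond almost finished and only a long, residual contact left between C1 and H1.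

OrbMol v2 approximates ωB97M-V/def2-TZVPD; a small network trained at that level on similar steps corrected the electronic energies. The electronic energies contain no zero-point energy, while a hydrogen moves in this step. The measure is gas-phase electronic energy, from the starting minimum. The calculated path crosses an activation barrier of 2.6 kcal/mol. The path was traced from one starting conformer. The forecast of 5.0 kcal/mol for the barrier turned out 2.4 kcal/mol too high. The end lies at -0.8 kcal/mol against the start, which counts as level. In one direction, forward or back, the barrier lies near the method's error.

Before the step C1-H1 is 1.19 Å, at the transition state 1.64 Å, and on C1-H1 in the transition state the forecaster gave 1.65 Å, which is 0.01 Å too long. Pd6-H1 is 1.56 Å at the saddle point and 1.53 Å after the step, and for Pd6-H1 at the saddle point the guess stood at 1.60 Å, 0.04 Å too long. Pd6-C1 is 2.30 Å before the step and 2.25 Å at the saddle. At the saddle point Pd6-C2 stands at 2.14 Å; it is 2.01 Å before the step and 2.30 Å after the step. C2-C1 is 1.49 Å before the step, 1.40 Å in the transition structure and 1.36 Å after the step. Pd6-P3 is 2.39 Å before the step, 2.31 Å in the transition structure and 2.26 Å after the step. Pd6-Br5 is 2.46 Å before the step, 2.50 Å at the transition state and 2.54 Å after the step. At the start C2 stands across Pd6 from P3, at the end the former H1 from Br5; rearranged forms were not examined. This is one step of the cycle, from a complex treated as already formed.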